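Begin at the reactant end of the path and read the step as drawn: `CC(=O)O[C@H]1C(C)(C)[C@H:1]2[N:2]=[N:9][C@@H:4]1[CH:7]=[N:6]2>>CC(=O)O[C@H]1C(C)(C)[CH:1]=[N:6][CH:7]=[CH:4]1.[N:9]#[N:2]`.

The step drawn here, read from left to right, is a retro-Diels-Alder loss of dinitrogen from the bicyclic adduct of an azine and an alkene.

Now take the left-hand side on its own, `CC(=O)O[C@H]1C(C)(C)[C@H:1]2[N:2]=[N:9][C@@H:4]1[CH:7]=[N:6]2`. You have two bridgehead carbons there, C1 and C4, and three bridges of two atoms each between them. One bridge is N2 and N9, joined by a double bond, with N2 on C1 and N9 on C4. The second is C7 and N6, also joined by a double bond, with C7 on C4 and N6 on C1. The third is a saturated pair of carbons: the one on C1 carries two methyl groups, and the one on C4 carries an acetoxy group. Each ring in this bicycle has six atoms.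

Compare that with the right-hand side. C4-N9 and N2-C1 break, two bonds, and N2 and N9 leave as `[N:9]#[N:2]`, where N9-N2 is a triple bond. In the ring that stays, `CC(=O)O[C@@H]1[CH:4]=[CH:7][N:6]=[CH:1]C1(C)C`, C4-C7 rises to a double bond, C1-N6 rises to a double bond and N6-C7 drops to a single bond. The acetoxy group and the two methyl groups stay where they are on the saturated carbons.

The path has a single stage. To follow it you need the conventions. The level here is B3LYP-D3(BJ)/def2-SVP in the gas phase and the kind of energy electronic energy, save where another is named; a barrier is measured from the minimum at the reactant end of the path. Charges are IAO charges and bond orders are Wiberg bond orders in the IAO basis.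

Turn to C4-N9 and N2-C1, the two bonds that break. 1% into the stretch of the path in which the bonds change, the electronic energy at B3LYP-D3(BJ)/def2-SVP in the gas phase stands at 1.3 kcal/mol above the minimum at the reactant end of the path; C4-N9 is 1.58 Å long (bond order 0.87), N2-C1 is 1.56 Å long (0.88).

Where does the transition state lie? The transition state is reached at 25% of the stretch of the path in which the bonds change.

How high does the path stand there? The climb comes out as a 6.6 kcal/mol barrier at B3LYP-D3(BJ)/def2-SVP in the gas phase, in electronic energy, above the minimum at the reactant end of the path. Next to it stands a 9.8 kcal/mol barrier at ωB97M-V/def2-TZVP//B3LYP-D3(BJ)/def2-SVP in the gas phase, in electronic energy, above the minimum at the reactant end of the path.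

Is that transition state early or late? Early or late is judged here by the bond orders: on average the two breaking bonds have come 37% of their way at the transition state (early under 40%, late over 60%), which makes it early; the place on the way, in per cent of the stretch, is a second measure.

Now take the same two bonds, C4-N9 and N2-C1, on the product side of the saddle point. 97% into the stretch of the path in which the bonds change, the electronic energy at B3LYP-D3(BJ)/def2-SVP in the gas phase stands at 21.7 kcal/mol below the minimum at the reactant end of the path; C4-N9 is 2.58 Å long (bond order 0.05), N2-C1 is 2.46 Å long (0.06). At 97% of that stretch the path is not yet at its end: the energy there lies 13.2 kcal/mol above the minimum at the product end of the path. The step comes out with a reaction energy of -34.9 kcal/mol at B3LYP-D3(BJ)/def2-SVP in the gas phase, in electronic energy, between the minima at the two ends of the path.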